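`Fc1ccccc1[C:5]#[N+:8][O-:6].FC(F)(F)[C:4]#[CH:7]>>Fc1ccccc1-[c:5]1[n:8][o:6][c:4](C(F)(F)F)[cH:7]1`

`Fc1ccccc1[C:5]#[N+:8][O-:6].CCO[C:4]#[CH:7]>>CCO[c:4]1[o:6][n:8][c:5](-c2ccccc2F)[cH:7]1`

As drawn, from left to right, either reaction is a 1,3-dipolar cycloaddition of a nitrile oxide to an alkyne.

The single change between the two structures is the group on C4: a trifluoromethyl group in the trifluoromethyl member, and an ethoxy group, bound through its oxygen atom, in the ethoxy member. Both members start from the same nitrile oxide. In it, C5 is triply bonded to N8, which carries a formal positive charge and is bonded to O6, which carries a formal negative charge. C5 also bears a phenyl ring with a fluorine atom on the ring carbon next to the point of attachment. The partner in each member is a terminal alkyne, in which C4 and C7 are joined by a triple bond and C7 bears one hydrogen atom. In both members two bonds form, C5-C7 and O6-C4, and none breaks. The varied group stands directly on C4, an atom that gains a bond, the one to O6. The two new bonds join O6, N8, C5, C7 and C4 into a five-membered ring, and each product is an isoxazole. In each product, C4 carries the varied group and is bonded to O6, C5 carries the fluorophenyl ring and is bonded to N8, and C7, bearing its hydrogen atom, lies between C4 and C5.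

A barrier means, for both members, the height above the separated molecules; both levels use one set of geometries, optimised at B3LYP-D3(BJ)/def2-SVP; no lower barrier is named where the two lie within 1.0 kcal/mol; the numbers compared are electronic energies in the gas phase. At B3LYP-D3(BJ)/def2-SVP the calculation gives 8.3 kcal/mol for the trifluoromethyl member and 7.8 kcal/mol for the ethoxy member; at 0.5 kcal/mol apart the two are too close to call. At B3LYP-D3(BJ)/def2-TZVP the barrier is 11.5 kcal/mol for the trifluoromethyl member and 10.4 kcal/mol for the ethoxy member, a gap of 1.1 kcal/mol with the ethoxy member as the lower. From B3LYP-D3(BJ)/def2-SVP to B3LYP-D3(BJ)/def2-TZVP the trifluoromethyl member's barrier moves by +3.2 kcal/mol and the ethoxy member's by +2.6 kcal/mol; taken as the ethoxy member's barrier less the trifluoromethyl member's, the gap is -0.5 kcal/mol at B3LYP-D3(BJ)/def2-SVP and -1.1 kcal/mol at B3LYP-D3(BJ)/def2-TZVP, a move of 0.6 kcal/mol. For the 244 pairs counted in this class, which 171 reactions make up, barriers move by 2.5 kcal/mol in the median, gaps by 0.3 kcal/mol, each taken without its sign; in eight of ten pairs the gap moves by 0.8 kcal/mol at most; taken over the 130 pairs whose gap is called at B3LYP-D3(BJ)/def2-SVP: the same order at B3LYP-D3(BJ)/def2-TZVP in 112, the other order in none, too close to call in 18; the class's count takes in this pair too. As for a further pair of this class, take the gap at B3LYP-D3(BJ)/def2-SVP as the estimate of the gap at B3LYP-D3(BJ)/def2-TZVP, usually to within 0.8 kcal/mol; a barrier by itself moves by 2.5 kcal/mol in the median, at least twice as far as a gap (0.3 kcal/mol); what is counted is what the change of level does to a pair's gap, not the error of either level. This pair's own move of the gap, 0.6 kcal/mol, lies within the 0.8 kcal/mol that covers eight cases of ten; at B3LYP-D3(BJ)/def2-SVP the two are too close to call; at B3LYP-D3(BJ)/def2-TZVP the ethoxy member has the lower barrier.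

How often such an estimate holds was counted on some computed cases of the class; for further cases it may hold less often.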